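The forecaster's first thought on seeing the structures went to the five-membered ring on the left of the arrow. The step is drawn as `C[c:7]1[n:2][n:8][n:3](-c2cccc(-c3ncco3)c2)[n:6]1>>C[C:7]#[N+:6][N-:3]c1cccc(-c2ncco2)c1.[N:2]#[N:8]`. As drawn, from left to right, this step is a loss of dinitrogen from a 2,5-disubstituted tetrazole to a nitrile imine. The ring on the left holds one carbon and four nitrogens. C7 carries the methyl group and N3 carries the aryl group, and that aryl group bears a further five-membered ring at its meta position, which appears unchanged on both sides of the arrow. C7-N2 and N3-N8 break, and N2 and N8 leave as dinitrogen. N6 stays bound to both C7 and N3 in the open product.

The forecaster reasoned that the price of the step would lie mainly in the stabilization that the ring gives up. It thought that the incipient triple bond of dinitrogen would repay that price only in part at the transition state. The methyl group on C7 was thought to give the carbon end slight support. The forecaster judged the aryl group on N3 to matter more, since its pi system should spread the negative charge gathering on N3. It concluded with one figure for the barrier.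

The forecaster reasoned that both breaking bonds would have to stretch well past their normal lengths before dinitrogen could detach. It expected C7-N2 to be somewhat more advanced, since that bond would free the more electron-deficient carbon. It expected N3-N8 to stretch a little less, with help from the aryl group. The forecaster guessed one length for each bond, the greater for C7-N2 and the smaller for N3-N8. The forecaster pictured both bonds as roughly equally broken at the saddle point. It concluded that the transition state would be central.

Turning to the calculation, the level is ωB97M-V/def2-TZVP//B3LYP-D3(BJ)/def2-SVP in the gas phase and the energies are given in electronic energy, unless something else is named; a barrier is counted from the minimum at the reactant end of the path. How far does the surrounding medium move the barrier? Going from the gas phase to the SMD (solvation model based on density) continuum model of toluene at B3LYP-D3(BJ)/def2-SVP, in electronic energy, raises the barrier, counted from the minimum at the reactant end of the path, by 1.2 kcal/mol. With the second solvent, going from the gas phase to the SMD (solvation model based on density) continuum model of acetonitrile at B3LYP-D3(BJ)/def2-SVP, in electronic energy, raises the barrier, counted from the minimum at the reactant end of the path, by 1.6 kcal/mol. The height of the barrier itself comes next, and the choice of functional and basis set enters here. Keeping the structures of the saddle point and of the minima on both sides as B3LYP-D3(BJ)/def2-SVP gave them, the barrier in electronic energy above the minimum at the reactant end of the path in the gas phase is 38.5 kcal/mol at B3LYP-D3(BJ)/def2-SVP, 37.9 kcal/mol at B3LYP-D3(BJ)/6-31G(d), 35.1 kcal/mol at B3LYP-D3(BJ)/def2-TZVP, 44.6 kcal/mol at PBE0-D3(BJ)/def2-TZVP and 45.9 kcal/mol at ωB97M-V/def2-TZVP. The blind forecast of 38.0 kcal/mol for the barrier in electronic energy above the minimum at the reactant end of the path at ωB97M-V/def2-TZVP//B3LYP-D3(BJ)/def2-SVP in the gas phase lies 7.9 kcal/mol under the calculated value. The step as a whole ends with a reaction energy of 18.8 kcal/mol in electronic energy between the minima at the two ends of the path at ωB97M-V/def2-TZVP//B3LYP-D3(BJ)/def2-SVP in the gas phase. The path has a single stage.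

The geometry of the saddle point comes next, one breaking bond at a time. The ring begins with C7-N2 measuring 1.36 Å at the reactant end of the path. The optimised saddle point has C7-N2 measuring 1.77 Å at the transition state. The forecast of 2.05 Å for C7-N2 is 0.28 Å longer than the calculated value. The other breaking bond begins as N3-N8 measuring 1.33 Å at the reactant end of the path. In the saddle point the same bond appears as N3-N8 measuring 2.18 Å at the transition state. The forecast of 1.95 Å for N3-N8 is 0.23 Å shorter than the calculated value.

Lengths alone leave open how the electrons have moved, so bond orders and charges are the next thing to read. Here charges are IAO charges and bond orders are Wiberg bond orders in the IAO basis, at B3LYP-D3(BJ)/def2-SVP. The departing pair of nitrogens starts the path with -0.21 e on N2 at the reactant end of the path and -0.10 e on N8. At the saddle point the same pair carries -0.05 e on N2 at the transition state and -0.04 e on N8. Within the two fragments, the saddle point has a bond order of 1.91 for C7-N6 and a bond order of 2.51 for N8-N2.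

How far have the two breaking bonds come? The bond order of C7-N2 at the transition state, 0.54, is larger than that of N3-N8, 0.31. Measured against the whole path, C7-N2 stands at 59% of its change in bond order at the transition state, and N3-N8 stands at 75% of its change in bond order. The two breaking bonds have made 67% of their change in bond order on average. The saddle point also has a synchronicity of 0.88 at the transition state. Along the path C7-N2 lags behind N3-N8. The forecaster's guess that C7-N2 would be the more advanced bond does not hold. The blind forecast that the transition state would be central does not hold: the transition state is late.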